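Bonds to make and break in `COC(=O)[C:3]#[N+:7][N-:5]C.CC(=O)OC[C:2]#[C:9]C>>COC(=O)[c:3]1[n:7][n:5](C)[c:2](COC(C)=O)[c:9]1C`: C3-C9 and N5-C2 are the two that have to be made. The step drawn here, read from left to right, is a 1,3-dipolar cycloaddition of a nitrile imine to an alkyne.

Left side, one molecule: `C[N-:5][N+:7]#[C:3]C(=O)OC`, the nitrile imine. Its reacting chain runs C3, N7, N5, with C3 triple-bonded to N7 and N7 singly bonded to N5. The formal charges sit on the nitrogens, plus on N7 and minus on N5. C3 carries a methyl ester group through its carbonyl carbon, and N5 carries a methyl group. N7 has only its two chain neighbours.

Left side, other molecule: `C[C:9]#[C:2]COC(C)=O`, an alkyne with C2 triple-bonded to C9. C2 carries a methylene group whose oxygen belongs to an acetate, and C9 carries a methyl group.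

Right side: `COC(=O)[c:3]1[n:7][n:5](C)[c:2](COC(C)=O)[c:9]1C`, a single molecule, a pyrazole. Its five-membered ring runs C3, N7, N5, C2, C9 and closes back onto C3. The new C3-C9 bond joins the ester-bearing carbon to the methyl-bearing alkyne carbon. The new N5-C2 bond joins the methyl-bearing nitrogen to the alkyne carbon with the acetate arm.

Bonds gone outright: none, as every atom pair bonded on the left is still bonded on the right. C3-N7 and C9-C2 are triple bonds on the left and ring bonds on the right. The formal charges of the left side are absent from the right side. N5 now has three neighbours: its methyl carbon, N7 and C2.

The comparison is of electronic energies in the gas phase; the geometries come from B3LYP-D3(BJ)/def2-SVP and stay the same at both levels; reaction energies are differences between the separate, relaxed molecules of the two sides. This step's reaction energy is -105.9 kcal/mol at B3LYP/def2-SVP and -115.6 kcal/mol at B3LYP-D3(BJ)/def2-SVP: the reaction energy shifts by -9.7 kcal/mol. Over 384 counted steps of this class, shifts run from -9.7 kcal/mol to -5.3 kcal/mol in eight cases of ten, with a median of -7.7 kcal/mol; among those counted, this step lies at the lower end of that span. With a further step of this class in hand, the reaction energy at B3LYP-D3(BJ)/def2-SVP is estimated as the one at B3LYP/def2-SVP less 7.7 kcal/mol, give or take 2.4 kcal/mol, that span's farthest reach from its median; it is the shift's spread that the margin measures: how near either level comes to the true value is another matter. This step by the rule: -105.9 kcal/mol less 7.7 kcal/mol comes to -113.6 kcal/mol, where B3LYP-D3(BJ)/def2-SVP gives -115.6 kcal/mol; the difference, 2.0 kcal/mol, is inside the margin.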